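Let us put the step on the board: `Oc1c([CH:2]=[O:10])c(O)c(c(c1C)O)C(CCc1ccccc1)=O.[N:9]1(CCC[C@H]1[C:1](=O)[OH:4])/[CH:11]=[CH:8]/C>>C1CC/[N+:9]([C@@H]1[C:1]([O-:4])=O)=[CH:11]/[C@@H:8](C)[C@H:2](c1c(c(C)c(O)c(C(=O)CCc2ccccc2)c1O)O)[OH:10]`. The forecaster thought that C8 should attack C2 while the acid on the proline ring should hand H4 to O10, all in one transition state.

What happens here is an addition of a proline enamine to an aldehyde.

We read the drawing together. In the reactants H4 sits on O4 of the carboxylic acid, and C2 carries a double bond to O10. C8 bears the methyl group, and C11 links C8 to N9 of the proline ring. In the product C2 and C8 are bonded, the former H4 sits on O10, and the formal charges stand on N9 and O4. So C2-C8 and O10-H4 form, and H4-O4 breaks.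

Now the height of the step. The forecaster judged the aldehyde a poor electrophile. It reasoned that the electron-rich ring and its two ortho hydroxyl groups would donate into the carbonyl. It argued that conjugation with the ring would be lost on addition, which should raise the barrier. The ortho hydroxyl groups should polarize the carbonyl, and the acid proton should give strong further activation. In the gas phase the forecaster expected charge separation to be costly, and it expected the close contact of iminium and carboxylate to offset part of that cost. From these arguments the forecaster inferred one estimate of the barrier.

The forecaster reasoned that the zwitterion would be unfavorable in the gas phase, so the transition state should be fairly late. The carbon-carbon bond should be well formed. Proton transfer should be substantially advanced, because alkoxide character on O10 would need quenching. The forecaster pictured H4 roughly central between O4 and O10.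

We turn to the calculation. The source of both energies and geometries is OrbMol v2, which is a neural network potential. Barriers count from the complex of both partners, in gas-phase electronic energy.

How high is the step? The calculation yields a barrier that comes to 17.1 kcal/mol. The blind guess of 15.0 kcal/mol for the barrier lies 2.1 kcal/mol under the calculated value. And the product? The step carries a reaction energy that comes to 6.5 kcal/mol from one end of the path to the other. The barrier counts from a single arrangement and conformer of the partners, and a lower one may exist.

How long is the new carbon-carbon bond? We have C2-C8 at 1.58 Å at the product end of the path and C2-C8 measuring 1.92 Å in the transition structure. The forecast of 2.00 Å for C2-C8 is 0.08 Å longer than the calculated value.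

Wiberg bond orders come from GFN2-xTB. For that same bond the saddle point has a bond order of 0.49 for C2-C8 at the saddle point. Around the enamine we see a bond order of 1.32 for C11-C8 and a bond order of 1.44 for N9-C11. The carbonyl and the acid group show a bond order of 1.29 for C2-O10 and a bond order of 1.21 for O4-C1.

Where is H4? On the acid side we have H4-O4 at 0.97 Å at the reactant end and H4-O4 measuring 1.02 Å at the saddle, with a bond order of 0.71 for H4-O4. At O10 the saddle point has a bond order of 0.12 for O10-H4. The computed structures have O10-H4 of length 1.00 Å at the product end and O10-H4 measuring 1.57 Å at the saddle point. The guess of 1.25 Å for O10-H4 is 0.32 Å shorter than the calculated value. The potential approximates ωB97M-V in def2-TZVPD. The energy of the saddle point was lowered by three tenths of a kcal/mol, a shift fitted to DFT on like steps. The electronic energies contain no zero-point energy, and a hydrogen moves in this step. A hydrogen bond that is not drawn joins a hydroxyl hydrogen of the substrate to O10 at all three points.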